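The bonds to be made in `C[C:1]#[N+:6][O-:3].C1CC[C:9](=[O:5])C1>>C[C:1]1=[N:6][O:3][C:9]2(CCCC2)[O:5]1` are C1-O5 and O3-C9. C1 is the carbon of `C[C:1]#[N+:6][O-:3]` that carries the methyl group, and it is triple-bonded to N6. N6 bears the formal plus charge and O3, bound to N6, the formal minus charge. C9 is the carbonyl carbon of `[O:5]=[C:9]1CCCC1`, one member of a five-membered carbon ring, and O5 is its oxygen. O5-C9 drops to a single bond, and C1-N6 goes from triple to double in the drawing. In `C[C:1]1=[N:6][O:3][C:9]2(CCCC2)[O:5]1` the atoms C1, N6, O3, C9 and O5 stand in one new ring, and C9 belongs to both rings. `C[C:1]#[N+:6][O-:3]` brings C1, N6 and O3 to that ring; `[O:5]=[C:9]1CCCC1` brings C9 and O5. The formal charges on N6 and O3 are gone from the drawn product.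

As drawn, from left to right, this step is a 1,3-dipolar cycloaddition of a nitrile oxide to a carbonyl group.

A drawing states what is joined to what; it gives no distance and no energy, and a sceptic trusts neither until they are computed. Two conventions, then. Energies are given in electronic energy at B3LYP-D3(BJ)/def2-SVP in the gas phase and a barrier is counted from the complex of the two partners, unless something else is named. Bond orders are Wiberg bond orders in the IAO basis and charges are IAO charges.

So how far apart do C1 and O5 stand, and O3 and C9, close to the start of the stretch in which these bonds change? 2% of the way along the stretch of the path in which the bonds change, the electronic energy at B3LYP-D3(BJ)/def2-SVP in the gas phase lies 9.3 kcal/mol above the complex of the two partners; C1-O5 measures 2.35 Å (bond order 0.04), O3-C9 measures 2.49 Å (0.06).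

Where, then, does the transition state lie? The transition state lies at 39% of the stretch of the path in which the bonds change. How high is it? The climb to it comes out as a 20.0 kcal/mol barrier in electronic energy above the complex of the two partners at B3LYP-D3(BJ)/def2-SVP in the gas phase. Right beside it stands a 19.7 kcal/mol barrier in electronic energy above the complex of the two partners at ωB97M-V/def2-TZVP//B3LYP-D3(BJ)/def2-SVP in the gas phase. Is that place early or late, judged by C1-O5 and O3-C9? Early or late is judged here by the bond orders: on average the two forming bonds have come 31% of their way at the transition state (early under 40%, late over 60%), which makes it early; the place on the way, in per cent of the stretch, is a second measure. Along the path the bonds change in one stage.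

And past the transition state, what do C1-O5 and O3-C9 look like, with C1 and O5 on one side and O3 and C9 on the other? 50% of the way along the stretch of the path in which the bonds change, the electronic energy at B3LYP-D3(BJ)/def2-SVP in the gas phase lies 18.3 kcal/mol above the complex of the two partners; C1-O5 measures 1.81 Å (bond order 0.48), O3-C9 measures 2.08 Å (0.39).

The path goes on beyond the point at 50% of that stretch: the energy there is still 40.4 kcal/mol above the minimum at the product end of the path. The calculation gives a reaction energy that comes to -22.1 kcal/mol in electronic energy between the minima at the two ends of the path at B3LYP-D3(BJ)/def2-SVP in the gas phase. This step's reaction energy is better taken from ωB97M-V/def2-TZVP, which on the same geometries gives -31.5 kcal/mol.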